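Start at the reactant end of the path, with every bond as drawn in the two reactants: the ring `[cH:5]1[cH:3][cH:11][n:1][n:10][cH:9]1` and the alkene `O=[N+]([O-])[CH:6]=[CH2:7]`. The ring has six members and holds two neighbouring nitrogens, N1 and N10. C11 is bonded to N1 and C9 to N10, while C3 and C5 complete the ring, with C3 bonded to C11 and C5 bonded to C9. The alkene is small: C6 carries the nitro group and C7 is the bare methylene end.

The whole change as drawn is `[cH:5]1[cH:3][cH:11][n:1][n:10][cH:9]1.O=[N+]([O-])[CH:6]=[CH2:7]>>O=[N+]([O-])[C@@H:6]1[C@H:9]2[CH:5]=[CH:3][C@H:11]([N:1]=[N:10]2)[CH2:7]1`.

As drawn, from left to right, this step is a Diels-Alder reaction of an azine with an alkene or allene.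

Reading the two sides against each other, two bonds form: C11-C7 and C9-C6. C11 and C9 sit across the ring from each other, with two atoms between them on either side, so the alkene ends up spanning the ring. No atom leaves, and the product holds every atom of both reactants. C9 and C11 are now linked by three bridges of two atoms each: one through N1 and N10, one through C5 and C3, and one through C7 and C6.

On the drawing, N1-N10 rises to a double bond. C5-C3 also rises to a double bond. C7-C6 drops to a single bond. C11-N1 and N10-C9 drop to a single bond, and so do C3-C11 and C5-C9. The nitro group stays on C6.

Two things remain open for a chemist holding this drawing: the height of the barrier and its place on the path. For what comes next, energies are given in electronic energy at B3LYP-D3(BJ)/def2-SVP in the gas phase and a barrier is counted from the complex of the two partners, unless something else is named, and the bond orders are of Wiberg's kind, in the IAO basis.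

Take the atoms of the new bonds, C11 with C7 and C9 with C6. Once 2% of the stretch of the path in which the bonds change lies behind, the electronic energy at B3LYP-D3(BJ)/def2-SVP in the gas phase has come to 12.8 kcal/mol above the complex of the two partners; C11-C7 measures 2.58 Å (bond order 0.06), C9-C6 measures 2.66 Å (0.04).

Where does the transition state lie? The transition state lies at 54% of the stretch of the path in which the bonds change.

How high is that saddle point? The calculation finds a barrier of 29.9 kcal/mol above the complex of the two partners, in electronic energy at B3LYP-D3(BJ)/def2-SVP in the gas phase. Beside it stands a barrier of 31.3 kcal/mol above the complex of the two partners, in electronic energy at ωB97M-V/def2-TZVP//B3LYP-D3(BJ)/def2-SVP in the gas phase.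

How far have the two new bonds come at that saddle point? The two forming bonds have made 45% of their change in bond order at the transition state, on average: by that measure (under 40% early, over 60% late) it is central; where it lies on the way, in per cent of the stretch, is another measure. The path runs in one stage.

Now look again at C11-C7 and C9-C6, on the other side of the saddle point. Once 97% of the stretch of the path in which the bonds change lies behind, the electronic energy at B3LYP-D3(BJ)/def2-SVP in the gas phase has come to 3.7 kcal/mol above the complex of the two partners; C11-C7 measures 1.63 Å (bond order 0.92), C9-C6 measures 1.71 Å (0.87). The point at 97% of that stretch is not the path's end: its energy stands 5.4 kcal/mol above the minimum at the product end of the path. The step has a reaction energy of -1.7 kcal/mol between the minima at the two ends of the path, in electronic energy at B3LYP-D3(BJ)/def2-SVP in the gas phase. For steps of this kind the more reliable ωB97M-V/def2-TZVP puts the reaction energy about 6 kcal/mol lower than B3LYP-D3(BJ)/def2-SVP does, which would make it about -8 kcal/mol for this step.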